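`c1ccc([C:3](/[CH:2]=[CH:9]\[CH3:1])=[O:8])cc1>>c1ccc(/[C:3](=[CH:2]/[CH:9]=[CH2:1])[OH:8])cc1`

`COc1ccc([C:3](/[CH:2]=[CH:9]\[CH3:1])=[O:8])cc1>>COc1ccc(/[C:3](=[CH:2]/[CH:9]=[CH2:1])[OH:8])cc1`

One class holds both reactions shown: taken from left to right as drawn, either one is a [1,5] sigmatropic shift of hydrogen from a methyl group, cis to the carbonyl group, to the oxygen of an enone or enal, giving a dienol.

The single change between the two structures is one group on the ring: the phenyl member has a hydrogen at the para position, and the 4-methoxyphenyl member has a methoxy group there. Now the left-hand side of each reaction. It is an aryl ketone: C3 carries the ring and the carbonyl oxygen O8, a carbon-carbon double bond joins C2 and C9, and C9 carries the methyl carbon C1, cis to the carbonyl group. H1 is one of the three hydrogens on C1. The right-hand side is a dienol: the former H1 now sits on O8, giving a hydroxyl group on C3, and C1 is a methylene end. For both reactions, H1-O8 is a new bond and H1-C1 is lost. C1-C9 rises to a double bond. C2-C3 rises to a double bond. C9-C2 drops to a single bond. C3-O8 drops to a single bond. On each side of the 4-methoxyphenyl member, the methoxy group stands on the ring carbon para to the one bonded to C3. C3 is an atom whose bonds change, that ring carbon is next to it, and the methoxy group is further off.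

A difference of 1.0 kcal/mol or less is too close to call; above that, the lower reaction energy is the more negative or less positive one; the reaction energies compared come from the single level B3LYP-D3(BJ)/def2-SVP, for the gas phase; reactants and products keep the structures optimised at B3LYP-D3(BJ)/def2-SVP, where their harmonic frequencies are computed as well; a reaction energy is, for both members, the difference between the reactant and the product, each at its lowest located minimum, left-hand side subtracted from right-hand side; free energy is meant at 298.15 K, with each molecule as an ideal gas at 1 atm.

Taken in electronic energy, the reaction energy is 9.9 kcal/mol in the phenyl member's case and 10.7 kcal/mol in the 4-methoxyphenyl member's: too close to call, the difference being 0.8 kcal/mol.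

For the reaction energy in free energy the calculation returns 10.5 kcal/mol for the phenyl member and 11.6 kcal/mol for the 4-methoxyphenyl member, so that the phenyl member lies 1.1 kcal/mol lower.

The difference, the 4-methoxyphenyl member's reaction energy less the phenyl member's, is what a formal exchange would cost or give: the 4-methoxyphenyl member's reaction forwards together with the phenyl member's backwards.

The phenyl member's reaction energy shifts by +0.6 kcal/mol between electronic energy and free energy; the 4-methoxyphenyl member's shifts by +0.9 kcal/mol; the difference between the two changes by 0.3 kcal/mol, from +0.8 kcal/mol to +1.1 kcal/mol.

From 120 reactions of this class 148 pairs were formed and counted: the median shift of a reaction energy is 1.3 kcal/mol in size, the median change of a difference 0.3 kcal/mol; eight in ten differences change by 0.5 kcal/mol or less; a lower member is named in electronic energy in 89 pairs; in free energy that member stays lower in 77, gives way in none, and the call is too close in 12; the pairs counted for the class include this pair.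

In the case of one more pair from this class, the difference in free energy can be put equal to the one in electronic energy, a rule that is off by 0.5 kcal/mol or less eight times out of ten; the ranking is kept in 77 of 89 ranked pairs; for a single reaction energy the median shift is 1.3 kcal/mol: at least twice a difference's 0.3 kcal/mol; the 0.5 kcal/mol reflects how the differences scatter, not how accurate the harmonic treatment is.

This pair's own difference changes by 0.3 kcal/mol between the two settings, within the rule's 0.5 kcal/mol; in electronic energy no lower member can be named, while in free energy the phenyl member lies lower.

How often such an estimate holds was counted on some computed cases of the class; for further cases it may hold less often.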